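`C[CH2:5][OH:6].FC(F)(F)[C:7](c1ccncc1)=[O:9]`

H5-C7 and H6-O9 have to be made, and H5-C5 and O6-H6 have to be broken, in `C[CH2:5][OH:6].FC(F)(F)[C:7](c1ccncc1)=[O:9]>>C[CH:5]=[O:6].FC(F)(F)[C@@H:7](c1ccncc1)[OH:9]`.

The step drawn here, read from left to right, is an uncatalysed transfer of two hydrogens from an alcohol to a carbonyl group.

A careful reader checks the drawing atom by atom and trusts nothing else yet. In `C[CH2:5][OH:6]`, C5 carries H5, O6 and a methyl group, and O6 carries H6. In `[O:9]=[C:7](c1ccncc1)C(F)(F)F`, C7 carries the trifluoromethyl group and a pyridine ring, and O9 is double-bonded to C7. The right-hand side holds `C[CH:5]=[O:6]` and `[OH:9][C@H:7](c1ccncc1)C(F)(F)F`. There the former H5 is bonded to C7, the former H6 is bonded to O9, and C7 also keeps the trifluoromethyl group and the pyridine ring. C5-O6 rises to a double bond and C7-O9 drops to a single bond. Both hydrogens leave one molecule and arrive on the other, H5 on a carbon and H6 on an oxygen.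

Energies and bond orders lie beyond any drawing, and for those the calculation has to be asked. The setting, unless another is named: electronic energy, B3LYP-D3(BJ)/def2-SVP, the gas phase, with a barrier measured from the complex of the two partners. Bond orders are Wiberg bond orders in the IAO basis.

Take the incoming hydrogens. How far does H5 stand from C7, and H6 from O9, at a point on the climb? 27% into the stretch of the path in which the bonds change, the electronic energy at B3LYP-D3(BJ)/def2-SVP in the gas phase stands at 11.4 kcal/mol above the complex of the two partners; H5-C7 is 1.80 Å long (bond order 0.08), H6-O9 is 1.59 Å long (0.12), H5-C5 is 1.12 Å long (0.85), O6-H6 is 0.98 Å long (0.75).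

Where, then, does the transition state lie? The transition state comes at 59% of the stretch of the path in which the bonds change. And how far have the bond changes come there? Judged by how far the bond changes have come at the transition state, 50% on average (under 40% early, over 60% late), the transition state is central; the per cent of the stretch says where it lies on the way, which is another measure. How high does it stand? The climb comes out as a 24.2 kcal/mol barrier above the complex of the two partners, in electronic energy at B3LYP-D3(BJ)/def2-SVP in the gas phase. Beside it stands a 29.7 kcal/mol barrier above the complex of the two partners, in electronic energy at ωB97M-V/def2-TZVP//B3LYP-D3(BJ)/def2-SVP in the gas phase.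

A sceptic still wants the sequence of events. Along the path the bonds change in one stage. Do H5-C7 and H6-O9 move one behind the other, or in company? Along the path H5-C7 and H6-O9 change together. And H5-C5 and O6-H6, the two bonds that have to go? Along the path H5-C5 and O6-H6 change together.

Now back to C5 and O6. How much of H5-C5 and O6-H6 remains at a point beyond the transition state? 94% into the stretch of the path in which the bonds change, the electronic energy at B3LYP-D3(BJ)/def2-SVP in the gas phase stands at 8.1 kcal/mol above the complex of the two partners; H5-C7 is 1.11 Å long (bond order 0.83), H6-O9 is 0.98 Å long (0.74), H5-C5 is 1.74 Å long (0.08), O6-H6 is 1.61 Å long (0.12). From the point at 94% of that stretch the energy has 16.7 kcal/mol yet to fall to the minimum at the product end of the path. The calculation gives a reaction energy of -8.6 kcal/mol between the minima at the two ends of the path, in electronic energy at B3LYP-D3(BJ)/def2-SVP in the gas phase.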